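What does exchanging one group on the end carbon of a diene do to its cycloaddition with an alkyne, when that group stands on an atom that gains a bond? The fluoro reaction is drawn as `F/[CH:3]=[CH:4]/[CH:1]=[CH2:7].C[C:5]#[C:8]C#N>>C[C:5]1=[C:8](C#N)[CH2:7][CH:1]=[CH:4][C@@H:3]1F`. In the methyl reaction, `[CH2:7]=[CH:1]/[CH:4]=[CH:3]/C` meets the same alkyne, `C[C:5]#[C:8]C#N`. In each reaction C7-C8 and C3-C5 form, and the drawn product holds a ring of six atoms. C1-C4 rises to a double bond, while C7-C1 and C4-C3 drop to single bonds. C8-C5 is drawn triple in the alkyne and double in the product. C5 bears a methyl group and C8 the cyano group, and these stay the same across the pair. The one varied group sits on C3, which bonds to C5 in the product. C7, at the opposite end of the diene, carries hydrogens alone.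

Two questions are open. How far does the exchange on C3 move the barrier? And does its mark stay at C3-C5, or does it reach C7-C8 as well?

For the energies, unless something else is named, barriers are counted from the separated molecules and given in electronic energy, in the gas phase, at ωB97M-V/def2-TZVP//B3LYP-D3(BJ)/def2-SVP. On that footing, from the methyl member to the fluoro member the barrier in electronic energy above the separated molecules at ωB97M-V/def2-TZVP//B3LYP-D3(BJ)/def2-SVP in the gas phase goes down by 1.8 kcal/mol, from 23.6 kcal/mol to 21.8 kcal/mol.

The transition states come next, and the bond orders are of Wiberg's kind, in the IAO basis and the charges are IAO charges, at B3LYP-D3(BJ)/def2-SVP. The new bond at the substituted carbon is the natural place to look: C3-C5 at the transition state of the fluoro member, 2.24 Å, is shorter than that bond at the transition state of the methyl member, 2.32 Å. At the opposite end of the diene, C7-C8 at the transition state of the methyl member, 2.31 Å, is shorter than that bond at the transition state of the fluoro member, 2.36 Å.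

Each member can then be read on its own terms. In the methyl reaction, C7-C8 at the transition state of the methyl member, 2.31 Å, and C3-C5, 2.32 Å, are about the same, and at the transition state of the methyl member, C3-C5 and C7-C8 are about equally far along. For the fluoro reaction, C7-C8 at the transition state of the fluoro member, 2.36 Å, is longer than C3-C5, 2.24 Å. As to the position along the path, the transition state is early in both members.

C3 carries the varied group, and its charge is the next quantity to compare across the pair: the charge on C3 at the transition state of the fluoro member, 0.17 e, is more positive than that at the transition state of the methyl member, -0.10 e. At the remaining reacting carbons, the two members are about the same in the charge on C7, the charge on C8 and the charge on C5, all at the transition state.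

The step ends in `CC1=C(C#N)CC=C[C@@H]1F` and `CC1=C(C#N)CC=C[C@H]1C`, and the reaction energy in electronic energy between the separate, relaxed molecules of the two sides at ωB97M-V/def2-TZVP//B3LYP-D3(BJ)/def2-SVP in the gas phase for the methyl member, -62.0 kcal/mol, is higher than that for the fluoro member, -64.0 kcal/mol. One comparison of the two barriers remains: the barrier in electronic energy above the separated molecules at B3LYP-D3(BJ)/def2-SVP in the gas phase for the fluoro member, 16.4 kcal/mol, is lower than that for the methyl member, 18.7 kcal/mol.

And how does the barrier go with the C3-C5 distance at the transition state?

In this pair the lower barrier in electronic energy above the separated molecules at ωB97M-V/def2-TZVP//B3LYP-D3(BJ)/def2-SVP in the gas phase goes with the shorter C3-C5 distance at the transition state.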